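`CCC(=O)c1ccc[c:2]([O:4][C:5](SC)=[S:7])c1`

Look at the left-hand structure with me. C2 is a ring carbon, and it carries O4. O4 leads on to C5, which bears a methylthio group and a double bond to S7. One ring carbon separates C2 from the ring carbon that holds the propanoyl group. Here is the whole change as drawn: `CCC(=O)c1ccc[c:2]([O:4][C:5](SC)=[S:7])c1>>CCC(=O)c1ccc[c:2]([S:7][C:5](SC)=[O:4])c1`.

As drawn, from left to right, this step is a 1,3 shift of an aryl group from oxygen to sulfur in O-aryl thiono compounds.

What has to happen to the bonds? C2-S7 forms and C2-O4 breaks. O4-C5 rises to a double bond, and C5-S7 drops to a single bond. So S7 ends up on the ring, O4 ends up doubly bonded to C5, and the methylthio group stays where it was.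

What is open? How high is the saddle point between these two structures? Does that number stay put when you change how the energy is computed? And where does the step end?

Any number needs a convention: energies are given in electronic energy at ωB97M-V/def2-TZVP//B3LYP-D3(BJ)/def2-SVP in the gas phase and a barrier is counted from the reactant at its lowest located minimum, unless something else is named. How high, then? The calculation finds a barrier that comes to 41.1 kcal/mol in electronic energy above the reactant at its lowest located minimum at ωB97M-V/def2-TZVP//B3LYP-D3(BJ)/def2-SVP in the gas phase.

Is that the one barrier, or one value among several? Keep the geometries and change the level: on the geometries optimised at B3LYP-D3(BJ)/def2-SVP, the saddle point's and those of the minima on both sides, the barrier in electronic energy above the reactant at its lowest located minimum in the gas phase comes to 39.9 kcal/mol at B3LYP-D3(BJ)/def2-SVP, 39.0 kcal/mol at B3LYP/6-31G(d), 39.0 kcal/mol at B3LYP-D3(BJ)/6-31G(d), 41.2 kcal/mol at ωB97X-D/6-311+G(d,p) and 41.1 kcal/mol at ωB97M-V/def2-TZVP.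

How does each value stand against the level that supplied the geometries? Take one comparison: in electronic energy in the gas phase, the change from B3LYP-D3(BJ)/def2-SVP to B3LYP/6-31G(d)//B3LYP-D3(BJ)/def2-SVP moves the barrier, counted from the reactant at its lowest located minimum, by 0.9 kcal/mol: the two values count as about the same. Now a second: in electronic energy in the gas phase, the change from B3LYP-D3(BJ)/def2-SVP to B3LYP-D3(BJ)/6-31G(d)//B3LYP-D3(BJ)/def2-SVP moves the barrier, counted from the reactant at its lowest located minimum, by 0.9 kcal/mol: the two values count as about the same. Then a third: in electronic energy in the gas phase, the change from B3LYP-D3(BJ)/def2-SVP to ωB97X-D/6-311+G(d,p)//B3LYP-D3(BJ)/def2-SVP raises the barrier, counted from the reactant at its lowest located minimum, by 1.3 kcal/mol.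

What happens when you surround the molecule with a continuum? You can read the settings in pairs. The barrier, counted from the reactant at its lowest located minimum, moves by 0.7 kcal/mol on the way from the gas phase into a conductor-like polarizable continuum model of acetonitrile, at B3LYP-D3(BJ)/def2-SVP, in electronic energy: the two values count as about the same, and the barrier, counted from the reactant at its lowest located minimum, moves by 0.8 kcal/mol on the way from the gas phase into the SMD (solvation model based on density) continuum model of acetonitrile, at B3LYP-D3(BJ)/def2-SVP, in electronic energy: the two values count as about the same. The barrier, counted from the reactant at its lowest located minimum, moves by 0.3 kcal/mol on the way from the gas phase into a conductor-like polarizable continuum model of toluene, at B3LYP-D3(BJ)/def2-SVP, in electronic energy: the two values count as about the same, and the barrier, counted from the reactant at its lowest located minimum, moves by 0.4 kcal/mol on the way from the gas phase into the SMD (solvation model based on density) continuum model of toluene, at B3LYP-D3(BJ)/def2-SVP, in electronic energy: the two values count as about the same.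

Where does the step lead? The path shows a reaction energy that comes to -13.2 kcal/mol in electronic energy between the minima at the two ends of the path at B3LYP-D3(BJ)/def2-SVP in the gas phase. The step has a reaction energy that comes to -14.7 kcal/mol in electronic energy between the minima at the two ends of the path at ωB97M-V/def2-TZVP//B3LYP-D3(BJ)/def2-SVP in the gas phase.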